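Two new bonds have to be made in `[CH:4]#[N+:5][NH-:2].CC[C:9](C)=[CH2:1]>>CC[C@:9]1(C)[CH:4]=[N:5][NH:2][CH2:1]1`: C4-C9 and N2-C1. The step drawn here, read from left to right, is a 1,3-dipolar cycloaddition of a nitrile imine to an alkene. Two drawn multiple bonds give up one bond each: C4-N5 drops from a triple bond to a double bond, and C9-C1 drops to a single bond. Between N5 and N2 the drawing shows a single line on both sides of the arrow. Nothing is drawn as broken outright: every pair of atoms joined at the start stays joined at the end.

The nitrile imine is a chain of three heavy atoms. C4 at one end carries a single hydrogen and is triple-bonded to N5. N5 stands in the middle and bears the formal positive charge. N2 at the other end carries one hydrogen and the formal negative charge. Hydrogen is the one substituent at either end of this chain.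

The alkene has its double bond at the end of the carbon chain. C1 is a methylene end with two hydrogens. C9 carries a methyl group and an ethyl group and has no hydrogen. As drawn, C4, the carbon end of the nitrile imine, goes onto C9, and N2, the nitrogen end, goes onto C1.

The product is a neutral five-membered ring of C9, C4, N5, N2 and C1, with both formal charges gone. C9 now bears four carbons, the methyl, the ethyl, C4 and C1, and is drawn as a stereocentre of one hand. C1 is now a methylene between N2 and C9, and C4 and N2 each keep their hydrogen.

Barriers from the separated molecules, in electronic energy, in the gas phase, on geometries optimised at B3LYP-D3(BJ)/def2-SVP. From M06-2X/def2-TZVP to ωB97M-V/def2-TZVP this step's barrier goes from 13.1 kcal/mol to 11.6 kcal/mol: by -1.5 kcal/mol. That move has a median of -1.2 kcal/mol in its class (173 steps computed alike) and runs from -1.7 kcal/mol to -0.7 kcal/mol in eight of ten: this step lies inside that span. The barrier at M06-2X/def2-TZVP with the class's median added came within 0.5 kcal/mol of the barrier at ωB97M-V/def2-TZVP in eight of ten or more of these steps: allow for as much on a next step of the class. For this step too the sum came within the allowance: 11.9 kcal/mol, 0.3 kcal/mol from its barrier at ωB97M-V/def2-TZVP; with nothing added the two barriers lie 1.5 kcal/mol apart; this step is one of the 173 steps counted.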